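The forecaster pictured `CC(C)[N:8]=[N+:6]=[N-:7].C[C:9](C1CC1)=[CH2:5]>>CC(C)[N:8]1[N:6]=[N:7][CH2:5][C@@:9]1(C)C1CC1` on sight as one closure of a ring of five atoms, with both new nitrogen-carbon bonds made in a single move. The step drawn here, read from left to right, is a 1,3-dipolar cycloaddition of an azide to an alkene. Partner A is `CC(C)[N:8]=[N+:6]=[N-:7]`, which bears N6, N7 and N8, and partner B is `[CH2:5]=[C:9](C)C1CC1`, which bears C5 and C9.

What can be read off the drawing? Two new bonds form, N8-C9 and N7-C5. N8 carries the isopropyl group and N7 is the terminal nitrogen of the chain, with N6 between them. C5 is the methylene end of the double bond, and C9 bears the methyl and cyclopropyl groups. The product is a ring holding N6, N7, N8, C5 and C9.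

How long should the two forming bonds be at the saddle point? The forecaster judged the alkene to be electron-rich through donation from the methyl and cyclopropyl groups. It argued that the alkyl group on N8 would leave the azide a moderate acceptor through its terminal nitrogen. It reasoned that N7 should bond to the terminal carbon C5 and that positive character would gather on C9. The forecaster also thought that the branched isopropyl group and the two groups on C9 would hold N8-C9 back. It expected N7-C5 to be clearly shorter than N8-C9.

How high should the climb be? The forecaster reasoned that the azide would have to bend and give up some of its stabilization. It assumed that no strong polarization would lower the barrier. It expected a slow step.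

Where on the path should the saddle point stand? The forecaster judged the transition state to be central, since both bonds would still be long and the ring still open.

Now the calculated geometry, beginning with the terminal nitrogen. The optimised structure has N7-C5 at 2.11 Å at the transition state. The forecast of 2.10 Å for N7-C5 is 0.01 Å shorter than the calculated value and counts as a hit. The other forming bond comes out with N8-C9 at 2.20 Å. The forecast of 2.36 Å for N8-C9 is 0.16 Å longer than the calculated value. For scale, the ring of the product has N8-C9 at 1.48 Å at the product end of the path and N7-C5 at 1.48 Å.

Next comes the height of the climb. Unless something else is named, barriers are counted from the complex of the two partners and given in electronic energy, in the gas phase, at ωB97M-V/def2-TZVP//B3LYP-D3(BJ)/def2-SVP. What does the climb cost each molecule? The electronic distortion energy of partner A at B3LYP-D3(BJ)/def2-SVP in the gas phase, 22.0 kcal/mol, is larger than that of partner B, 8.2 kcal/mol. Set against these costs is an electronic interaction energy of -16.8 kcal/mol between the two distorted partners at the transition state at B3LYP-D3(BJ)/def2-SVP in the gas phase. The 22.0 kcal/mol of electronic energy to distort partner A, the 8.2 kcal/mol of electronic energy to distort partner B and the electronic interaction energy of -16.8 kcal/mol between them add up to the barrier of 13.4 kcal/mol in electronic energy above the separated molecules at B3LYP-D3(BJ)/def2-SVP in the gas phase. The figure of main interest is a 24.8 kcal/mol barrier in electronic energy above the complex of the two partners at ωB97M-V/def2-TZVP//B3LYP-D3(BJ)/def2-SVP in the gas phase. The blind forecast of 23.0 kcal/mol for the barrier in electronic energy above the complex of the two partners at ωB97M-V/def2-TZVP//B3LYP-D3(BJ)/def2-SVP in the gas phase lies 1.8 kcal/mol under the calculated value and counts as a hit.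

One question remains: the place of the saddle point on the path. Bond orders are Wiberg bond orders in the IAO basis and charges are IAO charges, at B3LYP-D3(BJ)/def2-SVP. In the calculation the two forming bonds carry an N8-C9 bond order of 0.28 at the transition state and an N7-C5 bond order of 0.39. Among the bonds already present in the partners, the calculation shows an N8-N6 bond order of 1.44, an N6-N7 bond order of 2.05 and a C9-C5 bond order of 1.50. N8-C9 has made 30% of its change in bond order, and N7-C5 has made 39% of its change in bond order. On average the two forming bonds stand at 34% of their change in bond order. The blind forecast that the transition state would be central does not hold: this is an early transition state.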